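What can be read off the drawings before any energy is known? The diene `[CH2:4]=[CH:2][C:9]1=[CH:6]CCC1` carries a vinyl group, C2 and C4, on C9 of a five-membered ring, and C9 is doubly bonded to the ring carbon C6. Its partner `[CH2:8]=[CH:7][N+](=O)[O-]` bears a nitro group on C7, while C8 is a plain methylene end. In the product `O=[N+]([O-])[C@H:7]1[CH2:8][CH2:4][CH:2]=[C:9]2CCC[C@@H:6]21` C4-C8 forms and C6-C7 forms. C2-C9 rises to a double bond. C4-C2, C9-C6 and C8-C7 each drop to a single bond. At the exo transition state the reacting atoms make a ring of six.

What would one expect from that alone? The forecaster reasoned that the nitro group makes the alkene a willing partner for an alkyl-substituted diene, so that the climb should be an easy one for a cycloaddition. For the reaction energy it reasoned that two pi bonds are traded for two sigma bonds, and it expected the new double bond at C9 to add stability. It thought that the fused bicycle would give a small part of this back.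

Which number is meant by the barrier? A convention has to come before any value: energies are given in electronic energy at ωB97M-V/def2-TZVP//B3LYP-D3(BJ)/def2-SVP in the gas phase, unless something else is named, and a barrier is counted from the separated molecules. With that settled, the saddle point stands at a barrier of 13.4 kcal/mol in electronic energy above the separated molecules at ωB97M-V/def2-TZVP//B3LYP-D3(BJ)/def2-SVP in the gas phase. On the height of the climb, the blind forecast of 15.0 kcal/mol for the barrier in electronic energy above the separated molecules at ωB97M-V/def2-TZVP//B3LYP-D3(BJ)/def2-SVP in the gas phase was 1.6 kcal/mol too high, which counts as a hit. The blind forecast of -41.0 kcal/mol for the reaction energy in electronic energy between the separate, relaxed molecules of the two sides at ωB97M-V/def2-TZVP//B3LYP-D3(BJ)/def2-SVP in the gas phase was 9.4 kcal/mol too high.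

What changes once the nuclei are allowed to vibrate? With zero-point energy the same saddle point has a barrier of 15.3 kcal/mol in electronic energy with zero-point energy above the separated molecules at ωB97M-V/def2-TZVP//B3LYP-D3(BJ)/def2-SVP in the gas phase. The enthalpy of activation is the difference in heat content between saddle point and starting point, thermal energy of motion included. The calculation puts it as a barrier of 14.4 kcal/mol in enthalpy above the separated molecules at ωB97M-V/def2-TZVP//B3LYP-D3(BJ)/def2-SVP in the gas phase. And the free energy? In the harmonic treatment one finds a barrier of 28.8 kcal/mol in free energy (harmonic, 1 atm) above the separated molecules at ωB97M-V/def2-TZVP//B3LYP-D3(BJ)/def2-SVP in the gas phase. How are the softest vibrations handled? Treated after Grimme, they lead to a barrier of 29.2 kcal/mol in free energy (low modes after Grimme, 1 atm) above the separated molecules at ωB97M-V/def2-TZVP//B3LYP-D3(BJ)/def2-SVP in the gas phase. Which standard state is meant? The other choice yields a barrier of 27.3 kcal/mol in free energy (low modes after Grimme, 1 M) above the separated molecules at ωB97M-V/def2-TZVP//B3LYP-D3(BJ)/def2-SVP in the gas phase.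

From where is all this counted? The two molecules can meet in a complex ahead of the saddle point, and this second zero gives a barrier of 16.6 kcal/mol in electronic energy above the complex of the two partners at ωB97M-V/def2-TZVP//B3LYP-D3(BJ)/def2-SVP in the gas phase. In free energy the count from that complex comes to a barrier of 19.7 kcal/mol in free energy (low modes after Grimme, 1 atm) above the complex of the two partners at ωB97M-V/def2-TZVP//B3LYP-D3(BJ)/def2-SVP in the gas phase. How far apart do the two zeros lie at the level of the geometry? There, counted from the complex of the two partners the barrier in electronic energy at B3LYP-D3(BJ)/def2-SVP in the gas phase is 5.2 kcal/mol higher than counted from the separated molecules. The depth of the complex is no sharp number here: in a double-zeta basis close partners borrow each other's basis functions, and that lowers both the complex and the transition state by a few kcal/mol against the separated molecules.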